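Before you think about any energy, look at what stands on the reacting atoms. Here is the first partner, `CC(C)/[CH:2]=[S+:1]/[O-:7]`. C2 carries an isopropyl group and one hydrogen and is double-bonded to S1. S1 is drawn with a formal positive charge, and O7, bonded to it, with a formal negative charge. Now the second partner, `CCCC[C:6]#[CH:8]`, a terminal alkyne. C6 bears a butyl chain, and C8 bears a hydrogen.

What can these two do? C2 and O7 are the two ends that must find an alkyne carbon, and you can lay one molecule across the other in two ways. In the substituted carbon at oxygen path, C2-C8 forms and O7-C6 forms: `CC(C)/[CH:2]=[S+:1]/[O-:7].CCCC[C:6]#[CH:8]>>CCCC[C:6]1=[CH:8][C@@H:2](C(C)C)[S:1][O:7]1`. In the substituted carbon at carbon path, C2-C6 forms and O7-C8 forms: `CC(C)/[CH:2]=[S+:1]/[O-:7].CCCC[C:6]#[CH:8]>>CCCC[C:6]1=[CH:8][O:7][S:1][C@H:2]1C(C)C`. Both paths give a ring of five atoms, made of C2, S1, O7 and the two alkyne carbons. In both, C2-S1 drops to a single bond and C6-C8 drops from a triple to a double bond. What differs is the set of neighbours. In `CCCC[C:6]1=[CH:8][C@@H:2](C(C)C)[S:1][O:7]1` the ring bonds C2 to C8, and the butyl chain stands on the carbon bonded to O7. In `CCCC[C:6]1=[CH:8][O:7][S:1][C@H:2]1C(C)C` the ring bonds C2 to C6, and the isopropyl group and the butyl chain stand on directly bonded atoms.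

What would you guess from these drawings alone? Here is what a forecaster reasoned from the structures. The forecaster expected that pairing C2 with C6 would force the isopropyl group and the butyl chain past each other in the transition state. It reasoned that the other pairing would place the butyl chain beside the small oxygen end. It reasoned that the orbital that donates should have its larger coefficient on C8 and that C2 should be the more electrophilic end of the dipole. The forecaster argued that C2 should bond to C8 and O7 to C6. The forecaster expected that the substituted carbon at oxygen path would have the lower barrier, and it guessed the size of the gap as well.

The level is ωB97M-V/def2-TZVP//B3LYP-D3(BJ)/def2-SVP in the gas phase and the energies are given in electronic energy, unless something else is named; a barrier is counted from the separated molecules. The blind forecast that the substituted carbon at oxygen path would have the lower barrier holds: the barrier in electronic energy above the separated molecules at ωB97M-V/def2-TZVP//B3LYP-D3(BJ)/def2-SVP in the gas phase on the substituted carbon at oxygen path, 20.5 kcal/mol, is lower than that on the substituted carbon at carbon path, 23.5 kcal/mol. As for the size of the gap, the blind forecast of 2.5 kcal/mol for the gap by which the substituted carbon at oxygen path would lie below the other, both barriers taken in electronic energy above the separated molecules at ωB97M-V/def2-TZVP//B3LYP-D3(BJ)/def2-SVP in the gas phase, came out 0.5 kcal/mol too small, which counts as a hit.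

What do the two transition states look like? In each path the reacting atoms form a ring of five atoms at the transition state. The charges are IAO charges and the bond orders are of Wiberg's kind, in the IAO basis, at B3LYP-D3(BJ)/def2-SVP. The transition state is early in both paths. Now look at the two new bonds at each saddle point. One path has C2-C8 at 2.14 Å and O7-C6 at 2.29 Å at the transition state of the substituted carbon at oxygen path. The other path has C2-C6 at 2.26 Å and O7-C8 at 2.11 Å at the transition state of the substituted carbon at carbon path, and C2-C6 and O7-C8 are about equally far along at the transition state of the substituted carbon at carbon path.

Put the two paths side by side. The substituted carbon at oxygen path is favoured over the substituted carbon at carbon path, of the paths computed, and the barrier in electronic energy above the separated molecules at ωB97M-V/def2-TZVP//B3LYP-D3(BJ)/def2-SVP in the gas phase of the substituted carbon at oxygen path lies 3.0 kcal/mol below that of the substituted carbon at carbon path. And with the method behind the geometries? The barrier in electronic energy above the separated molecules at B3LYP-D3(BJ)/def2-SVP in the gas phase on the substituted carbon at carbon path, 12.7 kcal/mol, is higher than that on the substituted carbon at oxygen path, 10.1 kcal/mol. How do the products compare? The reaction energy in electronic energy between the separate, relaxed molecules of the two sides at ωB97M-V/def2-TZVP//B3LYP-D3(BJ)/def2-SVP in the gas phase on the substituted carbon at oxygen path, -55.2 kcal/mol, is lower than that on the substituted carbon at carbon path, -51.8 kcal/mol.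

Now you can go through the charges, atom by atom. At C2, the charge on C2 at the transition state of the substituted carbon at carbon path, -0.28 e, and that at the transition state of the substituted carbon at oxygen path, -0.26 e, are about the same. On the alkyne carbons, one saddle point shows -0.27 e on C8 at the transition state of the substituted carbon at oxygen path and 0.06 e on C6. The other saddle point shows -0.14 e on C8 at the transition state of the substituted carbon at carbon path and -0.08 e on C6. That leaves the oxygen end, where the charge on O7 at the transition state of the substituted carbon at oxygen path, -0.74 e, is more negative than that at the transition state of the substituted carbon at carbon path, -0.70 e. Does the charge on O7 at the transition state go along with the barrier?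

In this pair the lower barrier in electronic energy above the separated molecules at ωB97M-V/def2-TZVP//B3LYP-D3(BJ)/def2-SVP in the gas phase goes with the more negative charge on O7 at the transition state.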